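Start with the open chain of the amino member, `C/[C:7](N)=[CH:8]\[C:4](N)=[CH:1]/N`. C7 carries a methyl group and an amino group, C1 carries an amino group and a hydrogen, and these two carbons are the ends of a four-carbon chain that runs C7, C8, C4, C1. The product, `C[C:7]1(N)[CH:8]=[C:4](N)[CH:1]1N`, is a four-membered ring. C7-C1 forms as the new bond. C4-C1 drops to a single bond, and C7-C8 drops to a single bond as well. C4-C8 rises to a double bond.

The hydroxy member, `C/[C:7](N)=[CH:8]\[C:4](O)=[CH:1]/N`, is the same chain with one swap: the group on C4 is a hydroxy group where the other chain has an amino group. C4 is an inner carbon of the chain. It takes no part in the new bond itself, but it is the direct neighbour of C1, which does.

What would one guess from the drawings alone? The forecaster reasoned that both groups on C4 push their lone pair into the chain, and it reasoned that the amino group should push harder. It expected the chain ends to twist as they come together, and that this twist would interrupt the conjugation. The forecaster argued that the amino group would therefore have the greater stabilization to give up on the way to the transition state. It also thought that added electron density on C1 should make the approach to C7 less favourable. The forecaster concluded that the hydroxy member would close over the lower barrier.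

Now to the energies, for which the level is ωB97M-V/def2-TZVP//B3LYP-D3(BJ)/def2-SVP in the gas phase and the energies are given in electronic energy, unless something else is named; a barrier is counted from the minimum at the reactant end of the path. On the height of the climb, the barrier in electronic energy above the minimum at the reactant end of the path at ωB97M-V/def2-TZVP//B3LYP-D3(BJ)/def2-SVP in the gas phase of the hydroxy member and that of the amino member lie 0.2 kcal/mol apart, which counts as about the same. On which chain closes over which barrier, the blind forecast that the hydroxy member would have the lower barrier does not hold: the barrier in electronic energy above the minimum at the reactant end of the path at ωB97M-V/def2-TZVP//B3LYP-D3(BJ)/def2-SVP in the gas phase for the amino member, 41.1 kcal/mol, and that for the hydroxy member, 40.9 kcal/mol, are about the same.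

Next comes the saddle point itself. For what follows, bond orders are Wiberg bond orders in the IAO basis and charges are IAO charges, at B3LYP-D3(BJ)/def2-SVP. The bond to ask about is C7-C1, along with the two carbons it joins, and the calculation gives that the two members are about the same in the C7-C1 distance, the charge on C1 and the charge on C7, all at the transition state. As for where the saddle point lies along the path, the transition state is central in both members. Then the end of the step, the ring against the open chain, where the calculation gives that the reaction energy in electronic energy between the minima at the two ends of the path at ωB97M-V/def2-TZVP//B3LYP-D3(BJ)/def2-SVP in the gas phase for the amino member, 7.6 kcal/mol, and that for the hydroxy member, 6.7 kcal/mol, are about the same.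

The climb can also be read at the level of the geometries. There the calculation gives a 39.6 kcal/mol barrier in electronic energy above the minimum at the reactant end of the path at B3LYP-D3(BJ)/def2-SVP in the gas phase for the amino member. Beside it the calculation gives a 39.6 kcal/mol barrier in electronic energy above the minimum at the reactant end of the path at B3LYP-D3(BJ)/def2-SVP in the gas phase for the hydroxy member.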